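The ring of atoms in which the bonds change belongs to the step `COC(=O)[c:6]1[cH:1][cH:9]o[cH:5]1.c1coc([CH:8]=[O:3])n1>>COC(=O)[C:6]1=[CH:1][C@H:9]2O[C@@H:5]1[O:3][C@H:8]2c1ncco1`: at the saddle point it has six members, C9, C1, C6 and C5 from `COC(=O)c1ccoc1` and C8 and O3 from `O=Cc1ncco1`, and the transition state is endo. As drawn, from left to right, this step is a hetero-Diels-Alder reaction of a diene with a heterodienophile.

Two bonds form, C9-C8 and C5-O3. C8-O3 drops to a single bond, and so do C9-C1 and C6-C5, while C1-C6 rises to a double bond. The ester group stays on C6, and C8 keeps its five-membered ring of carbon, nitrogen and oxygen atoms.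

The saddle point and the minima on both sides were optimised at B3LYP-D3(BJ)/def2-SVP, and every other level in this discussion is a single point on those geometries. Two questions are open for this one step. How high is the barrier at each level, and what is the reaction energy at each? Unless something else is named, an energy here is an electronic energy at B3LYP-D3(BJ)/def2-SVP in the gas phase and a barrier is counted from the separated molecules. At the level of the geometries, the step has a barrier of 22.0 kcal/mol above the separated molecules, in electronic energy at B3LYP-D3(BJ)/def2-SVP in the gas phase.

A change of basis set alone gives a barrier of 25.5 kcal/mol above the separated molecules, in electronic energy at B3LYP-D3(BJ)/def2-TZVP//B3LYP-D3(BJ)/def2-SVP in the gas phase. A change of functional alone gives a barrier of 17.6 kcal/mol above the separated molecules, in electronic energy at PBE0-D3(BJ)/def2-SVP//B3LYP-D3(BJ)/def2-SVP in the gas phase. The remaining level, with its own functional and basis set, yields a barrier of 24.0 kcal/mol above the separated molecules, in electronic energy at ωB97X-D/6-311+G(d,p)//B3LYP-D3(BJ)/def2-SVP in the gas phase.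

Now the reaction energies, in the same order. The level of the geometries has a reaction energy that comes to 7.4 kcal/mol between the separate, relaxed molecules of the two sides, in electronic energy at B3LYP-D3(BJ)/def2-SVP in the gas phase. The change of basis set gives a reaction energy that comes to 11.6 kcal/mol between the separate, relaxed molecules of the two sides, in electronic energy at B3LYP-D3(BJ)/def2-TZVP//B3LYP-D3(BJ)/def2-SVP in the gas phase. The change of functional gives a reaction energy that comes to -0.5 kcal/mol between the separate, relaxed molecules of the two sides, in electronic energy at PBE0-D3(BJ)/def2-SVP//B3LYP-D3(BJ)/def2-SVP in the gas phase. The remaining level yields a reaction energy that comes to 4.6 kcal/mol between the separate, relaxed molecules of the two sides, in electronic energy at ωB97X-D/6-311+G(d,p)//B3LYP-D3(BJ)/def2-SVP in the gas phase.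

What separates each barrier from the one at the level of the geometries? For the change of basis set, going from B3LYP-D3(BJ)/def2-SVP to B3LYP-D3(BJ)/def2-TZVP//B3LYP-D3(BJ)/def2-SVP, in electronic energy in the gas phase, raises the barrier, counted from the separated molecules, by 3.5 kcal/mol. For the change of functional, going from B3LYP-D3(BJ)/def2-SVP to PBE0-D3(BJ)/def2-SVP//B3LYP-D3(BJ)/def2-SVP, in electronic energy in the gas phase, lowers the barrier, counted from the separated molecules, by 4.4 kcal/mol. For the remaining level, going from B3LYP-D3(BJ)/def2-SVP to ωB97X-D/6-311+G(d,p)//B3LYP-D3(BJ)/def2-SVP, in electronic energy in the gas phase, raises the barrier, counted from the separated molecules, by 2.0 kcal/mol.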